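A: We begin at the reactant end of the path, with `C[C@:3]1([CH:4]=O)[CH:1]=[CH:9][CH:5]=[C:7]1C1CCC1`. Its ring has five carbon atoms. C3 is bonded to four carbon atoms: C1 and C7 in the ring, the methyl carbon, and C4, the carbon of the formyl group. C7 bears the cyclobutyl group. C1 and C9 share one ring double bond, and C5 and C7 share the other.

B: And the step as a whole, drawn with its labels?

A: Drawn with labels, it runs `C[C@:3]1([CH:4]=O)[CH:1]=[CH:9][CH:5]=[C:7]1C1CCC1>>C[C:3]1=[CH:1][CH:9]=[CH:5][C@@:7]1(C1CCC1)[CH:4]=O`.

A: The step drawn here, read from left to right, is a [1,5]-sigmatropic shift of an acyl group around a cyclopentadiene ring.

B: Take the drawing bond by bond.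

A: C4-C3 breaks and C4-C7 forms, so the formyl group moves from C3 to C7, its neighbour in the ring. C3-C1 rises to a double bond. C5-C9 rises to a double bond. C7-C5 drops to a single bond, and C9-C1 drops to a single bond. On the right stands `C[C:3]1=[CH:1][CH:9]=[CH:5][C@:7]1([CH:4]=O)C1CCC1`, with the methyl group on C3 and both the cyclobutyl group and the formyl group on C7.

B: Then we need the terms of the count.

A: Agreed. For the energies, barriers are counted from the minimum at the reactant end of the path; unless something else is named they are given in electronic energy, in the gas phase, at B3LYP-D3(BJ)/def2-SVP. For the bonds, bond orders are Wiberg bond orders in the IAO basis.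

B: Where does the transition state lie?

A: The transition state lies at 46% of the stretch of the path in which the bonds change.

B: How high does it stand?

A: The calculation gives a 21.8 kcal/mol barrier in electronic energy above the minimum at the reactant end of the path at B3LYP-D3(BJ)/def2-SVP in the gas phase. Beside it stands a 24.5 kcal/mol barrier in electronic energy above the minimum at the reactant end of the path at ωB97M-V/def2-TZVP//B3LYP-D3(BJ)/def2-SVP in the gas phase.

B: How far have the forming and the breaking bond come at the transition state?

A: The two forming and breaking bonds have made 49% of their change in bond order at the transition state, on average: by that measure (under 40% early, over 60% late) it is central; where it lies on the way, in per cent of the stretch, is another measure. Along the path the bonds change in one stage.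

B: What are the lengths of C4-C7 and C4-C3 near the transition state?

A: On the computed path, at 51% of the stretch of the path in which the bonds change the electronic energy at B3LYP-D3(BJ)/def2-SVP in the gas phase is 21.0 kcal/mol above the minimum at the reactant end of the path, with C4-C7 at 1.86 Å (bond order 0.51), C4-C3 at 1.97 Å (0.33).

B: And where do C4-C7 and C4-C3 stand at the close of the stretch?

A: Then, in the calculation, at 100% of that stretch the energy is 3.2 kcal/mol, with C4-C7 at 1.57 Å (bond order 0.88), C4-C3 at 2.35 Å (0.05). At 100% of that stretch the path is not yet at its end: the energy there lies 4.5 kcal/mol above the minimum at the product end of the path. The step has a -1.3 kcal/mol reaction energy in electronic energy between the minima at the two ends of the path at B3LYP-D3(BJ)/def2-SVP in the gas phase.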